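A: Here is the molecule: `C[c:3]1n(-c2ccc(S(N)(=O)=O)cc2)c(-c2ccc(Cl)cc2)c[c:6]1[C:4](=[O:1])[N:5]([CH3:2])[CH:7](C)C` Start at the sulfonamide group on the benzene ring, and follow that ring to the nitrogen of the pyrrole.

B: That pyrrole carries a chlorophenyl ring on the carbon at one side of its nitrogen and C3, with its methyl group, on the other. C3 is bonded to C6, and C6 carries the carbonyl carbon C4, which holds O1.

A: C4 is bonded to N5, which bears the methyl carbon C2 and the isopropyl group through C7. The moving part is C4-N5. What happens here is a rotation about the carbon-nitrogen bond of a tertiary amide.

B: Which calculation do we read?

A: The calculation used OrbMol v2, a neural network potential.

B: The forecaster, blind to every figure, began from the partial double character of C4-N5 and reasoned that turning it breaks the donation of the nitrogen lone pair into the carbonyl. It took a simple dialkyl amide as its yardstick and looked for what lowers the cost here. It judged that the electron-rich pyrrole feeds the carbonyl through C6 and competes with the nitrogen, though the methyl on C3 twists the carbonyl partly out of the ring plane and weakens that effect. It saw the amide crowded in its planar form, with the nitrogen substituent opposite O1 pressing against the twisted ring, and the branched isopropyl adding strain that the saddle relieves. For the ends, it reasoned that C7 beside the small oxygen and the slim methyl C2 facing the ring make the final form slightly more comfortable. At the saddle, it argued, the lost donation takes C4-N5 towards a single bond, and crowding around nitrogen adds a little more.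

A: What did the calculation find along the axis?

B: Before the turn C4-N5 is 1.37 Å, at the saddle point 1.44 Å, after the turn 1.37 Å. For the axis at the saddle point the guess, 1.44 Å, equals what was computed.

A: What happens at N5?

B: The total of the bond angles around N5 reads about 340° at the saddle point, against 355° before the turn and 357° after the turn. At the saddle point both groups on N5 lean toward O1, one on each face of the carbonyl plane.

A: How do its groups travel?

B: Before the turn C2 stands on the side of O1, and after the turn C7 does. The dihedral angle O1-C4-N5-C2 is about 0° before the turn, 68° at the saddle point and about 155° after the turn. The dihedral angle O1-C4-N5-C7 reads -62° at the saddle point, against about -155° before the turn and about -5° after the turn.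

A: What does the carbonyl do meanwhile?

B: A turn about C6-C4 comes with the motion. The tilt about C6-C4, counted from flat, reads about 0° at the saddle point, against about 85° before the turn and about 55° after the turn. C4-C6 moves from 1.49 Å through 1.47 Å at the saddle point to 1.49 Å. C4-O1 moves from 1.22 Å through 1.21 Å at the saddle point to 1.22 Å.

A: And the energies?

B: The scale is gas-phase electronic energy, and a barrier counts from the starting form. The turn costs a barrier of 7.5 kcal/mol. Only one starting conformer was followed.

A: How did the forecast do on that figure?

B: The guess for the barrier, 14.0 kcal/mol, lay 6.5 kcal/mol too high.

A: And the two ends?

B: The step ends 2.6 kcal/mol below its start. The end form faces a barrier of 10.1 kcal/mol for the way back. On end minus start the forecaster said -0.7 kcal/mol, which is 1.9 kcal/mol too high.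

A: What data stand behind the calculation?

B: The potential was trained on ωB97M-V/def2-TZVPD.

A: Does the bond have another route?

B: The bond can also turn with the nitrogen pyramid inverted; that saddle point was not computed.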